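`C[C:7](=[C:3]=O)[C:9](C)(N)[CH3:8]`

C8-C9, the bond between a methyl carbon and the amino-bearing carbon of `CC(=C=O)C(C)(C)N`, is the bond that the opening step breaks. The labelled drawing `C[C:7](=[C:3]=[O:2])[C:9](C)(N)[CH3:8]` shows what surrounds it. C9 carries two methyl groups, one of them C8, together with an amino group and C7. C7 bears a methyl group of its own and is doubly bonded to C3. C3 is in turn doubly bonded to O2, and these two atoms are its only neighbours. C8 and C3 are not bonded in this drawing; C9 and C7 stand between them. In step 1 C8-C3 forms and C8-C9 breaks. The methyl group is found on C9 in the reactant and on C3 in the product. The four atoms C8, C9, C7 and C3 are the ones whose bonding differs between the two sides.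

The product is `CC(=O)/C(C)=C(\C)N`, with labels `C/[C:7]([C:3](=[O:2])[CH3:8])=[C:9](/C)N`. In it C3 has three neighbours: O2, to which it remains doubly bonded, the methyl carbon C8, and C7. C3-C7 drops to a single bond, and C7-C9 rises to a double bond. C9, having given up one methyl group, keeps its remaining methyl group and the amino group. Neither side of this step contains a ring.

At the saddle point the reacting atoms form a ring of four atoms. How far is the methyl carbon from each of its two partners there? The optimised structure has 2.24 Å for C8-C9 and 2.01 Å for C8-C3 at the saddle point of step 1. A word on the measures used from here on: charges are IAO charges and bond orders are Wiberg bond orders in the IAO basis, at B3LYP-D3(BJ)/def2-SVP on the data set's geometries. On that scale the calculation finds C8-C9 with a bond order of 0.33 at the saddle point of step 1 and C8-C3 with a bond order of 0.44. The two skeleton bonds of the ring appear as C3-C7 with a bond order of 1.52 and C7-C9 with a bond order of 1.03. How high does this saddle point stand? All energies here are electronic energies, without zero-point or thermal corrections, at B3LYP-D3/TZVP in the gas phase; a barrier counts from the molecule before its step, optimised on its own. From the RGD1 data set come the energies, at B3LYP-D3/TZVP; from us the bond orders and charges, at B3LYP-D3(BJ)/def2-SVP on its geometries; the set tied each saddle point to its reaction by a trained classifier and reports no path followed from any of them at a DFT level. The data set lists step 1 in the opposite direction: there the side told here as the reactant is listed as the product, and the barrier told here is counted from the data set's own energies of the saddle point and of that side. The computed result is a barrier of 53.3 kcal/mol for step 1. The way back carries a reverse barrier of 69.8 kcal/mol for step 1. Between the two sides the calculation gives a reaction energy of -16.5 kcal/mol for step 1.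

Which of several like atoms carries a label into the next step is our convention, no finding; otherwise an atom keeps its label throughout.

The second step takes `[CH3:8][C:3](=[O:2])/[C:7](C)=[C:9](\C)N` as its reactant. In this drawing O2 is the carbonyl oxygen on C3, and C9 is the amino-bearing carbon of the double bond to C7. The atoms O2, C3, C7 and C9 make an open row of four, and the two atoms at its ends are not bonded to each other. In step 2 C9-O2 forms. The product is `CC1=C(C)[C@@](C)(N)O1`, with labels `C[C:7]1=[C:3]([CH3:8])[O:2][C@:9]1(C)N`. Joining the two outer atoms of the row gives a cyclic molecule. It contains a four-membered ring of one oxygen and three carbons. Within it C3-O2 drops to a single bond, C3-C7 rises to a double bond, and C7-C9 drops to a single bond. C9 has four single bonds in the product, to O2, to C7, to a methyl group and to the amino group, and the drawing marks it as a stereocentre. C8, by its label, is the methyl carbon on C3 in both drawings of this step, and C7 keeps its own methyl group.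

At the saddle point of the second step the reacting atoms form a ring of four atoms. What distance lies between C9 and O2 there? The geometry shows C9-O2 measuring 2.10 Å at the saddle point of step 2. The bond orders there comprise C9-O2 with a bond order of 0.32, C7-C9 with a bond order of 1.04 and C3-C7 with a bond order of 1.52. The carbon-oxygen bond of the former carbonyl group appears as C3-O2 with a bond order of 1.31. The climb comes out as a barrier of 33.2 kcal/mol for step 2. The way back from the ring meets a reverse barrier of 7.0 kcal/mol for step 2. The two sides of this step differ by a reaction energy of 26.2 kcal/mol for step 2.

From the first structure to the last, by the labels: C8-C3 and C9-O2 are there at the end and were not at the start; C8-C9 was there at the start and is not at the end.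

The data set computed each step by itself, as a separate entry. Laying them end to end is our doing: one entry's product is the next entry's reactant, and its energies in the two entries agree within 0.05 kcal/mol. Nothing in the numbers says that a molecule would take this road. One group of numbers concerns the heights of the sides and the comparison of the two barriers. Among the sides there is the product of step 1 lying 16.5 kcal/mol below the starting molecule. This chain ends 9.7 kcal/mol above the starting molecule. Judged by electronic energy, step 1 is the slowest step of this chain: its barrier, 53.3 kcal/mol, is the largest, and it is also the largest rise to any later saddle point. The other group concerns the saddle points on the common scale. The saddle point of step 2 lies 16.7 kcal/mol above the starting molecule: the product of step 1 lies 16.5 kcal/mol below the starting molecule, and step 2's barrier of 33.2 kcal/mol comes on top of that. The saddle point of step 1, 53.3 kcal/mol above the starting molecule, is the highest point of this chain.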